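Let us write the step out on the board: `COC(=O)[C:6](C#N)=[N+:8]=[N-:1].C[CH:3]=[S:9]>>COC(=O)[C@:6]1(C#N)[N:8]=[N:1][C@@H:3](C)[S:9]1`. Two bonds have to be made: C6-S9 forms, joining the diazo carbon to sulfur, and N1-C3 forms, joining the terminal nitrogen to the thiocarbonyl carbon. Nothing is drawn as broken outright, but C6-N8 drops to a single bond and S9-C3 drops to a single bond. In the product we can walk round the ring from C6 through N8, N1, C3 and S9 back to C6, with the ester group and the cyano group on C6 and the methyl group on C3. The step drawn here, read from left to right, is a 1,3-dipolar cycloaddition of a diazo compound to a thiocarbonyl group.

We optimise the saddle point and the minima on both sides once, at B3LYP-D3(BJ)/def2-SVP, and every other level here is a single point on those structures. At the saddle point the reacting atoms form a ring of five atoms, and the carbonyl group on C6 is s-cis, its oxygen on the same side of its bond to C6 as the double bond C6-N8.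

So what do we want to know? How high does this saddle point stand? What energy does the whole step release or cost? And how far do those numbers shift when we keep the structures and change the level?

Here the level is B3LYP-D3(BJ)/def2-SVP in the gas phase, energies are told in electronic energy and a barrier is measured from the separated molecules, save where something else is named. For the climb to the saddle point, the calculation gives a 7.5 kcal/mol barrier at B3LYP-D3(BJ)/def2-SVP in the gas phase, in electronic energy, above the separated molecules. Across the whole step we have a reaction energy of -19.3 kcal/mol at B3LYP-D3(BJ)/def2-SVP in the gas phase, in electronic energy, between the separate, relaxed molecules of the two sides.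

Now we keep the structures and turn to a second level. The saddle point now comes out with a 6.7 kcal/mol barrier at PBE0-D3(BJ)/def2-SVP//B3LYP-D3(BJ)/def2-SVP in the gas phase, in electronic energy, above the separated molecules. For the step as a whole we write down a reaction energy of -26.1 kcal/mol at PBE0-D3(BJ)/def2-SVP//B3LYP-D3(BJ)/def2-SVP in the gas phase, in electronic energy, between the separate, relaxed molecules of the two sides. From B3LYP-D3(BJ)/def2-SVP to PBE0-D3(BJ)/def2-SVP//B3LYP-D3(BJ)/def2-SVP the barrier, counted from the separated molecules, moves by 0.8 kcal/mol: the two values count as about the same; both barriers are in electronic energy in the gas phase.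

Next on the board goes ωB97X-D/def2-SVP, again on the same structures. Here the saddle point carries a 12.4 kcal/mol barrier at ωB97X-D/def2-SVP//B3LYP-D3(BJ)/def2-SVP in the gas phase, in electronic energy, above the separated molecules. The step as a whole comes to a reaction energy of -22.9 kcal/mol at ωB97X-D/def2-SVP//B3LYP-D3(BJ)/def2-SVP in the gas phase, in electronic energy, between the separate, relaxed molecules of the two sides. From B3LYP-D3(BJ)/def2-SVP to ωB97X-D/def2-SVP//B3LYP-D3(BJ)/def2-SVP the barrier, counted from the separated molecules, rises by 4.9 kcal/mol; both barriers are in electronic energy in the gas phase.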